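Two ring bonds have to break in `COC[n:1]1[n:8][c:6](C)[o:5][c:3]1=O>>COC[N-:1][N+:8]#[C:6]C.O=[C:3]=[O:5]`: C6-O5 and N1-C3. As drawn, from left to right, this step is a loss of carbon dioxide from a 1,3,4-oxadiazol-2(3H)-one to a nitrile imine.

The starting molecule, `COC[n:1]1[n:8][c:6](C)[o:5][c:3]1=O`, is a five-membered ring of N1, N8, C6, O5 and C3. Going round it, N1 is joined to N8, N8 carries a double bond to C6, C6 is joined to the ring oxygen O5, O5 is joined to the carbonyl carbon C3, and C3 is bonded back to N1. N1 carries the methoxymethyl group, attached through its methylene carbon. C6 carries a methyl group. C3 carries the carbonyl oxygen outside the ring. N8 bears no group at all, and its two bonds in the ring are its whole set of neighbours.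

Nothing has to be joined here between atoms that were apart in the ring: the step makes no bond between a new pair of atoms. Once C6-O5 and N1-C3 break, the ring comes apart into two fragments. One holds C3, O5 and the carbonyl oxygen. C3-O5 rises to a double bond, and this fragment is `O=[C:3]=[O:5]`, with C3 standing between two doubly bonded oxygens. The other fragment is `C[C:6]#[N+:8][N-:1]COC`. In it, C6-N8 is drawn as a triple bond, with the methyl group still on C6. N8 bears a formal positive charge and N1 a formal negative charge, with the methoxymethyl group still in place on N1.

Geometries from B3LYP-D3(BJ)/def2-SVP; on them electronic energies in the gas phase, barriers from the reactant at its lowest located minimum. This step's barrier reads 52.7 kcal/mol at B3LYP-D3(BJ)/def2-SVP and 57.5 kcal/mol at ωB97M-V/def2-TZVP, a move by +4.8 kcal/mol. Eight of ten of the 82 steps of its class computed alike show a move between +5.0 kcal/mol and +6.7 kcal/mol, with a median of +5.6 kcal/mol: this step lies under the lower end of that span. Add the class's median to a barrier at B3LYP-D3(BJ)/def2-SVP: in eight of ten or more of these steps the sum lay within 1.1 kcal/mol of the barrier at ωB97M-V/def2-TZVP; on a next step of the class allow for as much. This step's own sum, 58.3 kcal/mol, misses its barrier at ωB97M-V/def2-TZVP by 0.8 kcal/mol: within the allowance; the allowance is the longer of the span's two sides, so a step beyond the span's nearer end can still lie within the allowance; with nothing added the two barriers lie 4.8 kcal/mol apart; this step is itself among the 82 steps counted.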